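In `C[C:5](=O)[O:1]/[C:9](C)=[CH:3]\[C:4](C)=[N:6]\c1ccncc1>>C[C:5](=O)[N:6](c1ccncc1)/[C:4](C)=[CH:3]\[C:9](C)=[O:1]`, N6-C5 forms and O1-C5 breaks. The step drawn here, read from left to right, is a 1,5-shift of an acyl group from oxygen to nitrogen.

The reactant is an ester of acetic acid whose alcohol side is an enol. C5 carries a methyl group and a carbonyl oxygen, and its single bond to O1 ties it to C9. C9 bears a methyl group and is double-bonded to C3, which carries one hydrogen. C3 is joined by a single bond to C4. C4 bears a methyl group of its own and a double bond to N6, an imine nitrogen. N6 carries a pyridine ring, attached through the ring carbon opposite the ring nitrogen. As drawn, O1 and C4 stand on the same side of the C3-C9 double bond.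

In the product, C5 is bonded to N6 and keeps its methyl group and carbonyl oxygen, and N6 is an amide nitrogen with three carbon substituents: C5, C4 and the pyridine ring. C3-C9 drops to a single bond, and C4-C3 rises to a double bond. N6-C4 drops to a single bond, and C9-O1 rises to a double bond, which makes C9 a ketone carbon bearing its methyl group. As drawn, N6 and C9 stand on the same side of the C4-C3 double bond.

Nothing was optimised in a solvent model: the gas-phase geometries are kept, and the energy in such a model is computed on them as they are; the level is B3LYP-D3(BJ)/def2-SVP throughout, and the kind of energy is electronic; each barrier stands above the reactant at its lowest located minimum. The barrier of this step is 8.5 kcal/mol in the gas phase, 7.8 kcal/mol in a conductor-like polarizable continuum model of toluene: a change of -0.7 kcal/mol. In the class as counted, 155 steps, this change of medium moves the barrier by -0.9 kcal/mol in the median; -1.5 kcal/mol to -0.2 kcal/mol covers eight of ten steps; this step, itself counted, lies within that span. Should a further step of the class come up, the class's rule gives that step's barrier in the conductor-like model of toluene as the one in the gas phase less 0.9 kcal/mol, the margin being 0.7 kcal/mol, the span's greatest distance from the median; the margin is as wide as the shift scatters in the class and says nothing of a model's accuracy; more than half of the median shift is margin here (0.7 kcal/mol of 0.9 kcal/mol): the direction carries to a further step, the size much less so. Carried out on this step, the rule gives 8.5 kcal/mol less 0.9 kcal/mol, that is 7.6 kcal/mol, beside 7.8 kcal/mol computed in the conductor-like model of toluene, a distance of 0.2 kcal/mol, inside the margin; had nothing been taken off, 0.7 kcal/mol would lie between the two.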